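What happens, bond by bond, in `C[O:9][CH:4]1ON[C:1](=O)[O:6]1>>C[O:9][C:1](=O)NO[CH:4]=[O:6]`, and how high is the barrier?

Let us start with what the drawing gives you, before any energy comes in. The reactant is a five-membered ring. C4 is the ring carbon that carries a hydrogen and the methoxy group, attached through O9, and it has two ring oxygens as neighbours. One of them is O6, and the other leads on to the ring nitrogen. C1 is the ring carbon with the carbonyl oxygen, and it stands between that nitrogen and O6. So O6 bridges the two carbons that react. Now trace the short chain: O9 is bonded to C4, C4 to O6, and O6 to C1. Joining O9 to C1 would close this chain into a ring of four atoms.

Then look to the right of the arrow. The ring is open, and the methoxy group stands on C1, which still has its carbonyl oxygen and its nitrogen. C4 has become a formyl carbon, with O6 as its carbonyl oxygen, and it is still linked through the other oxygen to the nitrogen. That oxygen-nitrogen link is present on both sides. So the list of changes is short: C1-O9 forms, C1-O6 breaks, C4-O9 breaks, and C4-O6 rises to a double bond.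

Before opening the calculation, consider what one would expect from these structures alone. A forecaster looked at them and reasoned that the four-centred arrangement of C1, O9, C4 and O6 would demand energy. It argued that breaking two carbon-oxygen single bonds would demand more. The forecaster thought that lone pairs on the ring nitrogen and ring oxygen should keep the barrier from being extreme. On the sequence, the carbonyl carbon would have to accept O9 and expel O6 while O9 stayed on C4. The forecaster expected C1-O6 to loosen before C4-O9 gave way. It reasoned that C4-O9 would break only beyond the transition state. The forecaster expected one saddle with two recognisable stages on the path. It expected the transition state to lie roughly midway.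

Now we can turn to the calculation, and two conventions come with it. Unless something else is named, an energy here is an electronic energy at B3LYP-D3(BJ)/def2-SVP in the gas phase, and a barrier is counted from the minimum at the reactant end of the path. Bond orders are Wiberg bond orders in the IAO basis and charges are IAO charges.

What should you watch on the way up? Keep your eye on three distances: O9 to C1, and the two carbon-oxygen bonds that must go. At 24% of the stretch of the path in which the bonds change the electronic energy at B3LYP-D3(BJ)/def2-SVP in the gas phase is 39.2 kcal/mol above the minimum at the reactant end of the path, with C1-O9 at 2.05 Å (bond order 0.14), C1-O6 at 1.56 Å (0.75), C4-O9 at 1.44 Å (0.89).

How high is the top of the climb? The calculation arrives at a barrier in electronic energy above the minimum at the reactant end of the path at B3LYP-D3(BJ)/def2-SVP in the gas phase that comes to 55.7 kcal/mol. Beside it stands a barrier in electronic energy above the minimum at the reactant end of the path at ωB97M-V/def2-TZVP//B3LYP-D3(BJ)/def2-SVP in the gas phase that comes to 55.9 kcal/mol. On the height, the blind forecast of 40.0 kcal/mol for the barrier in electronic energy above the minimum at the reactant end of the path at B3LYP-D3(BJ)/def2-SVP in the gas phase was 15.7 kcal/mol too low.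

Where does the transition state lie? The transition state comes at 51% of the stretch of the path in which the bonds change. The blind forecast that the transition state would be central holds: judged by how far the bond changes have come, the transition state is central.

Now the shape of the path. The forecast that the path would run in two stages does not hold: the path has a single stage.

Do the bonds change together or one after the other? Along the path C1-O6 changes before C1-O9. The blind forecast that C1-O6 would change before C4-O9 along the path has the numbers leaning in its favour: the lengths and bond orders on the way up put C1-O6 ahead, though the lead is not large enough on every measure for a firm call.

Beyond the top, go back to the three distances you have been watching. At 98% of the stretch of the path in which the bonds change the electronic energy at B3LYP-D3(BJ)/def2-SVP in the gas phase is 15.9 kcal/mol above the minimum at the reactant end of the path, with C1-O9 at 1.38 Å (bond order 0.96), C1-O6 at 2.38 Å (0.03), C4-O9 at 2.25 Å (0.05). The point at 98% of that stretch is not the path's end: its energy stands 17.0 kcal/mol above the minimum at the product end of the path. The step has a -1.1 kcal/mol reaction energy in electronic energy between the minima at the two ends of the path at B3LYP-D3(BJ)/def2-SVP in the gas phase. B3LYP-D3(BJ)/def2-SVP puts this step's reaction energy too low: on the same geometries ωB97M-V/def2-TZVP gives +2.4 kcal/mol. In electronic energy the path therefore ends above its start, not below.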